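`COc1ccc([C@:9]2(C)[CH:3]=[CH:2][CH2:6][S:5]2(=O)=O)cc1`

What sits on the reacting atoms? Start with what is drawn. C9 carries a methyl group and a para-methoxyphenyl ring, and it is bonded to S5 and to C3. C3 and C2 share a double bond. C2 goes on to the methylene carbon C6, and C6 is bonded to S5, which bears two oxygens. The ring as drawn has five members: one sulfur and four carbons. C6 holds two hydrogens besides its two ring neighbours. The whole reaction as drawn is `COc1ccc([C@:9]2(C)[CH:3]=[CH:2][CH2:6][S:5]2(=O)=O)cc1>>COc1ccc(/[C:9](C)=[CH:3]/[CH:2]=[CH2:6])cc1.O=[S:5]=O`. As drawn, from left to right, this step is a cheletropic loss of sulfur dioxide from a 3-sulfolene to a diene.

Which bonds have to change? C9-S5 and C6-S5 break, and S5 leaves with its two oxygens as sulfur dioxide. C9-C3 rises to a double bond, C2-C6 rises to a double bond, and C3-C2 drops to a single bond. On the right the aryl ring and the methyl group still stand on C9, and C6 is now the terminal methylene of the diene.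

What would one expect from these structures alone? One would expect the two ends of the ring to behave differently. The forecaster reasoned that a stretching bond at C9 would leave electron deficiency or radical character there, spread into the aryl ring and helped by the methoxy and methyl groups. The methylene C6 would have no such help. The forecaster concluded that C9-S5 should give way ahead of C6-S5. It pictured a path in two stages through a single transition state: the bond at C9 would go first, and only afterwards, on the descending side, would C6-S5 release the sulfur dioxide. It reasoned that the cleavage at C9 would dominate the barrier; the transition state should therefore sit about midway between reactant and product. The forecaster also reasoned that the substitution at C9 and the new conjugation with the aryl ring would lower the barrier.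

What has to be known to test all this? Where does the transition state lie, how high does it stand, and do the two carbon-sulfur bonds move in one stage or in two? Before any number can mean anything, its terms must be fixed. The level is B3LYP-D3(BJ)/def2-SVP in the gas phase and the energies are given in electronic energy, unless something else is named; a barrier is counted from the minimum at the reactant end of the path. Charges are IAO charges and bond orders are Wiberg bond orders in the IAO basis.

Begin with the two bonds to S5, the ones that must go, close to the reactant end of the stretch. At 2% of the stretch of the path in which the bonds change the electronic energy at B3LYP-D3(BJ)/def2-SVP in the gas phase is 4.0 kcal/mol above the minimum at the reactant end of the path, with C9-S5 at 2.02 Å (bond order 0.60), C6-S5 at 1.86 Å (0.73).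

Where should the next look fall? At the top of the climb, which first has to be located. The transition state lies at 53% of the stretch of the path in which the bonds change. What do the same two bonds to sulfur look like at that place? At 53% of the stretch of the path in which the bonds change the electronic energy at B3LYP-D3(BJ)/def2-SVP in the gas phase is 17.1 kcal/mol above the minimum at the reactant end of the path, with C9-S5 at 2.49 Å (bond order 0.23), C6-S5 at 2.25 Å (0.38). At 53% of that stretch the path is not yet at its end: the energy there lies 20.1 kcal/mol above the minimum at the product end of the path. A reaction energy of -3.0 kcal/mol in electronic energy between the minima at the two ends of the path at B3LYP-D3(BJ)/def2-SVP in the gas phase.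

How does that place on the path compare with the position that was asked about? The blind forecast that the transition state would be central holds: judged by how far the bond changes have come, the transition state is central.

How high is that top? The calculation finds a barrier of 17.1 kcal/mol in electronic energy above the minimum at the reactant end of the path at B3LYP-D3(BJ)/def2-SVP in the gas phase. Beside it stands a barrier of 31.8 kcal/mol in electronic energy above the minimum at the reactant end of the path at ωB97M-V/def2-TZVP//B3LYP-D3(BJ)/def2-SVP in the gas phase. The blind forecast of 29.0 kcal/mol for the barrier in electronic energy above the minimum at the reactant end of the path at B3LYP-D3(BJ)/def2-SVP in the gas phase lies 11.9 kcal/mol over the calculated value.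

A sceptic still wants the two carbon-sulfur bonds taken one at a time. Where does each reach the midpoint of its own change? C9-S5 reaches half of its change at 39% of the stretch of the path in which the bonds change. C6-S5 reaches half of its change at 53% of that stretch. Now the sequence. The blind forecast that C9-S5 would change before C6-S5 along the path has the numbers leaning in its favour: they put C9-S5 ahead, though not by enough on every measure for a firm call. As for the shape of the path, the forecast that the path would run in two stages does not hold: along the path the bonds change in one stage. B3LYP-D3(BJ)/def2-SVP puts this step's reaction energy too low: on the same geometries ωB97M-V/def2-TZVP gives +9.7 kcal/mol. In electronic energy the step is therefore uphill, not downhill.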